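Let us list what has to be made and broken in `CC(=O)/[CH:10]=[CH:4]/C(C)C.FC(F)(F)[C:9](=[O:3])[O:6][OH:2]>>CC(=O)[C@@H:10]1[C@@H:4](C(C)C)[O:2]1.FC(F)(F)[C:9]([OH:3])=[O:6]`: C10-O2 and C4-O2 form, H2-O3 forms, and O2-H2 and O2-O6 break.

As drawn, from left to right, this step is an epoxidation of an alkene by a peracid (the Prilezhaev reaction).

Reading on along the drawing, C10-C4 drops to a single bond and C9-O3 drops to a single bond, while O6-C9 rises to a double bond. C10 carries the acetyl group and C4 carries the isopropyl group, and both stay in place. One product, `CC(=O)[C@H]1O[C@@H]1C(C)C`, has a three-membered ring with one oxygen in it. The other product is `O=C(O)C(F)(F)F`.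

We locate the saddle point and the minima on both sides at B3LYP-D3(BJ)/def2-SVP in gas phase, and at the saddle point the acetyl carbonyl group is s-cis to the reacting C10-C4 double bond. Every other level on our board is a single point on those geometries. What does each of those levels do to the barrier, in which direction, and by how much? And what becomes of the reaction energy from level to level?

Unless the sentence names something else, read every energy as electronic energy at B3LYP-D3(BJ)/def2-SVP in the gas phase and every barrier as measured from the separated molecules.

We begin with the level that keeps the basis set of the geometry's own level. With B3LYP-D3(BJ)/def2-SVP as the reference, B3LYP/def2-SVP//B3LYP-D3(BJ)/def2-SVP gives a barrier, counted from the separated molecules, that is 5.2 kcal/mol higher, in electronic energy in the gas phase.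

Next we keep the functional of the geometry's own level and change the basis set. With B3LYP-D3(BJ)/def2-SVP as the reference, B3LYP-D3(BJ)/def2-TZVP//B3LYP-D3(BJ)/def2-SVP gives a barrier, counted from the separated molecules, that is 1.7 kcal/mol higher, in electronic energy in the gas phase.

Then we change functional and basis set at once. With B3LYP-D3(BJ)/def2-SVP as the reference, ωB97X-D/6-311+G(d,p)//B3LYP-D3(BJ)/def2-SVP gives a barrier, counted from the separated molecules, that is 7.8 kcal/mol higher, in electronic energy in the gas phase.

Now we write the barriers themselves beside those shifts, level by level: on the geometries optimised at B3LYP-D3(BJ)/def2-SVP, the saddle point's and those of the minima on both sides, the barrier in electronic energy above the separated molecules in the gas phase comes to 6.6 kcal/mol at B3LYP-D3(BJ)/def2-SVP, 11.8 kcal/mol at B3LYP/def2-SVP, 8.3 kcal/mol at B3LYP-D3(BJ)/def2-TZVP and 14.4 kcal/mol at ωB97X-D/6-311+G(d,p).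

The reaction energies get a paragraph of their own, in the same order of levels, and we start from the reference. There the two sides of the step stand apart by a reaction energy of -51.2 kcal/mol between the separate, relaxed molecules of the two sides, in electronic energy at B3LYP-D3(BJ)/def2-SVP in the gas phase. The next line on the board holds a reaction energy of -51.1 kcal/mol between the separate, relaxed molecules of the two sides, in electronic energy at B3LYP/def2-SVP//B3LYP-D3(BJ)/def2-SVP in the gas phase. Beneath it we write a reaction energy of -48.7 kcal/mol between the separate, relaxed molecules of the two sides, in electronic energy at B3LYP-D3(BJ)/def2-TZVP//B3LYP-D3(BJ)/def2-SVP in the gas phase. The bottom line of the board holds a reaction energy of -56.4 kcal/mol between the separate, relaxed molecules of the two sides, in electronic energy at ωB97X-D/6-311+G(d,p)//B3LYP-D3(BJ)/def2-SVP in the gas phase.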